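`COc1cccc[n:3]1.C[CH:2](C)[Br:8]`

Two bonds are at stake, N3-C2 and C2-Br8, in `COc1cccc[n:3]1.C[CH:2](C)[Br:8]>>COc1cccc[n+:3]1[CH:2](C)C.[Br-:8]`. N3-C2 forms and C2-Br8 breaks. N3 is the nitrogen of a six-membered ring and is bonded to the ring carbon that carries the methoxy group. C2 carries two methyl groups and the bromine Br8. Two neutral molecules go in, and a ring cation with a formal positive charge on N3 comes out beside a bromide anion.

As drawn, from left to right, this step is a Menshutkin-type alkylation of an azine at nitrogen by an alkyl halide.

One saddle point joins the two sides. How high is it, and which number does "the barrier" stand for? Which kind of energy is being quoted, and from which zero is it counted?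

To fix the terms, unless something else is named, an energy here is an electronic energy at ωB97M-V/def2-TZVP on geometries from B3LYP-D3(BJ)/ma-def2-SVP (with p functions on hydrogen) in a conductor-like polarizable continuum model of acetonitrile, and a barrier is counted from the separated molecules; the geometries were optimised in that medium too. The saddle point then presents a barrier in electronic energy above the separated molecules at ωB97M-V/def2-TZVP//B3LYP-D3(BJ)/ma-def2-SVP (with p functions on hydrogen) in a conductor-like polarizable continuum model of acetonitrile that comes to 19.1 kcal/mol. Zero-point energy is the next term to enter, and with it the calculation has a barrier in electronic energy with zero-point energy above the separated molecules at ωB97M-V/def2-TZVP//B3LYP-D3(BJ)/ma-def2-SVP (with p functions on hydrogen) in a conductor-like polarizable continuum model of acetonitrile that comes to 19.0 kcal/mol. Enthalpy is the next kind, where the saddle point carries a barrier in enthalpy above the separated molecules at ωB97M-V/def2-TZVP//B3LYP-D3(BJ)/ma-def2-SVP (with p functions on hydrogen) in a conductor-like polarizable continuum model of acetonitrile that comes to 19.6 kcal/mol. Free energy comes after that, and the computed value is a barrier in free energy (harmonic, 1 atm) above the separated molecules at ωB97M-V/def2-TZVP//B3LYP-D3(BJ)/ma-def2-SVP (with p functions on hydrogen) in a conductor-like polarizable continuum model of acetonitrile that comes to 29.5 kcal/mol. The treatment of the low modes is the next choice, with a barrier in free energy (low modes after Grimme, 1 atm) above the separated molecules at ωB97M-V/def2-TZVP//B3LYP-D3(BJ)/ma-def2-SVP (with p functions on hydrogen) in a conductor-like polarizable continuum model of acetonitrile that comes to 31.1 kcal/mol.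

The standard state of a free energy for dissolved species is the reference concentration or pressure at which each species is taken to be present when that free energy is quoted. A change of standard state brings a barrier in free energy (harmonic, 1 M) above the separated molecules at ωB97M-V/def2-TZVP//B3LYP-D3(BJ)/ma-def2-SVP (with p functions on hydrogen) in a conductor-like polarizable continuum model of acetonitrile that comes to 27.6 kcal/mol. The low-mode treatment on that same state has a barrier in free energy (low modes after Grimme, 1 M) above the separated molecules at ωB97M-V/def2-TZVP//B3LYP-D3(BJ)/ma-def2-SVP (with p functions on hydrogen) in a conductor-like polarizable continuum model of acetonitrile that comes to 29.2 kcal/mol.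

The two partners also form a complex at the reactant end of the path, and that minimum is a second starting point. Counted from it, the saddle point has a barrier in electronic energy above the complex of the two partners at ωB97M-V/def2-TZVP//B3LYP-D3(BJ)/ma-def2-SVP (with p functions on hydrogen) in a conductor-like polarizable continuum model of acetonitrile that comes to 21.8 kcal/mol. The free-energy count from the same complex has a barrier in free energy (harmonic, 1 atm) above the complex of the two partners at ωB97M-V/def2-TZVP//B3LYP-D3(BJ)/ma-def2-SVP (with p functions on hydrogen) in a conductor-like polarizable continuum model of acetonitrile that comes to 23.6 kcal/mol. With the other standard state, this count has a barrier in free energy (harmonic, 1 M) above the complex of the two partners at ωB97M-V/def2-TZVP//B3LYP-D3(BJ)/ma-def2-SVP (with p functions on hydrogen) in a conductor-like polarizable continuum model of acetonitrile that comes to 23.6 kcal/mol.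

How far apart do the two zeros lie at the level of the geometries? Counted from the complex of the two partners the barrier in electronic energy at B3LYP-D3(BJ)/ma-def2-SVP (with p functions on hydrogen) in a conductor-like polarizable continuum model of acetonitrile is 3.5 kcal/mol higher than counted from the separated molecules. One caution: in a basis of this size each partner borrows the other's basis functions once the two are close, which lowers the complex and the transition state by a few kcal/mol against the separated molecules (basis-set superposition).

Where does the step lead? The step has a -18.9 kcal/mol reaction energy in electronic energy between the minima at the two ends of the path at B3LYP-D3(BJ)/ma-def2-SVP (with p functions on hydrogen) in a conductor-like polarizable continuum model of acetonitrile. It also has a -15.6 kcal/mol reaction energy in electronic energy between the minima at the two ends of the path at ωB97M-V/def2-TZVP//B3LYP-D3(BJ)/ma-def2-SVP (with p functions on hydrogen) in a conductor-like polarizable continuum model of acetonitrile.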